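As drawn in `Clc1ccccc1/[CH:4]=[CH:9]\[CH2:3][O:2][C:1]#[N:6]>>Clc1ccccc1[C@H:4]([N:6]=[C:1]=[O:2])[CH:9]=[CH2:3]`, C4 carries one hydrogen and a phenyl ring with a chlorine on the ring carbon next to the point of attachment; this aryl group stands cis to C3 across the C9-C4 double bond. C9 bears a single hydrogen. C3 is a methylene group attached to O2, and O2 carries the cyano group, in which C1 is triple-bonded to N6. The reactant is an allyl cyanate whose allyl part ends in C3 on the oxygen side and in C4 on the aryl side. In the reaction, the N6-C4 bond forms and the O2-C3 bond breaks, and at the transition state these four atoms, with C1 and C9, form a ring of six atoms. Around this ring, C3-C9 rises to a double bond and C9-C4 drops to a single bond; C1-O2 rises to a double bond and N6-C1 drops to a double bond. The product is an isocyanate: N6 now links C4 to the cumulated C1 and O2, and C3 is the terminal methylene of a new vinyl group on C4.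

The numbers of 47 reactions of our own computing, each, as drawn, a [3,3]-sigmatropic rearrangement of an allylic cyanate or thiocyanate to an isocyanate or isothiocyanate, stand together on a card (a summary in numbers, counted over reactions of one class) of this reaction's class; without exception they start from an allyl cyanate. From one of the card's reactions to the next the (Z) group on the end carbon of the allyl part of the cyanate changes; nothing else that is drawn differs among them. Energies are electronic energies at ωB97M-V/def2-TZVP//B3LYP-D3(BJ)/def2-SVP in the gas phase; a barrier counts from the minimum at the reactant end of the path. The barriers on the card centre on a median of 18.9 kcal/mol and, for eight of ten, stay between 13.8 kcal/mol and 21.0 kcal/mol. Estimating each member by the median of all the others gives a mean absolute error of 1.7 kcal/mol, and 70% of the members come out within two kcal/mol. Left out in its turn, this reaction is given 18.9 kcal/mol. Computed, this reaction's barrier comes to 23.3 kcal/mol. Among the card's barriers this one lies over the upper end of the span that holds eight of ten. The estimate is 4.4 kcal/mol too low; this miss is larger than the card's mean error, 1.7 kcal/mol. At the saddle point, N6-C4 measures 2.42 Å to 2.66 Å in eight of ten of the card's reactions, 2.52 Å by the card's estimate and 2.50 Å in the calculation; O2-C3 measures 2.02 Å to 2.08 Å in eight of ten of the card's reactions, 2.04 Å by the card's estimate and 2.13 Å in the calculation.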